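The 4-fluorophenyl member: `Fc1ccc([C:3]#[N+:4][O-:5])cc1.CC/[CH:1]=[CH:9]/C=O>>CC[C@@H:1]1[C:3](c2ccc(F)cc2)=[N:4][O:5][C@H:9]1C=O`

The trimethylsilyl member: `C[Si](C)(C)[C:3]#[N+:4][O-:5].CC/[CH:1]=[CH:9]/C=O>>CC[C@@H:1]1[C:3]([Si](C)(C)C)=[N:4][O:5][C@H:9]1C=O`

As drawn, from left to right, either reaction is a 1,3-dipolar cycloaddition of a nitrile oxide to an alkene.

Same in both: the alkene partner and the atoms that react. The alkene carries an ethyl group on C1 and an aldehyde group on C9, trans across C1-C9 as drawn. Each member brings its own nitrile oxide, with C3 triple-bonded to N4 and N4 single-bonded to O5, a formal plus on N4 and a formal minus on O5.

As drawn, two bonds form: C3-C1 and O5-C9. No bond breaks outright. C1-C9 drops to a single bond, and C3-N4 drops from triple to double.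

The one change is the group on C3. In the 4-fluorophenyl member it is a benzene ring joined to C3 through a ring carbon, with fluorine on the ring carbon opposite that point. In the trimethylsilyl member it is a silicon atom carrying three methyl groups, joined directly to C3. Either way, the group sits on an atom that gains a bond. It stays on C3 in the product.

Each product is an isoxazoline: a five-membered ring of C1, C3, N4, O5 and C9, with C3 double-bonded to N4. The ethyl group stays on C1 and the aldehyde group on C9, and C1 and C9 are both stereocentres in the drawn products.

Gaps of 1.0 kcal/mol or less are left uncalled; no structure is optimised anew for the other kind of energy: geometries and harmonic frequencies are those of B3LYP-D3(BJ)/def2-SVP; the level B3LYP-D3(BJ)/def2-SVP and the gas phase hold for every barrier here; the two barriers have one kind of zero: the separated molecules; the free energies are for 298.15 K, each molecule taken as an ideal gas at 1 atm; at the saddle point the two molecules move as one: of two molecules' translation and rotation only one molecule's is left, and the free energy counts that loss where the electronic energy does not.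

In electronic energy, the 4-fluorophenyl member has a barrier of 7.9 kcal/mol and the trimethylsilyl member one of 12.9 kcal/mol: the 4-fluorophenyl member has the lower one, by 5.0 kcal/mol.

The 4-fluorophenyl member comes to a barrier of 20.9 kcal/mol in free energy, the trimethylsilyl member to one of 25.9 kcal/mol: the 4-fluorophenyl member has the lower one, by 5.0 kcal/mol.

Going from electronic energy to free energy, the barrier of the 4-fluorophenyl member moves by +13.0 kcal/mol, that of the trimethylsilyl member by +13.0 kcal/mol: taken as the trimethylsilyl member's barrier less the 4-fluorophenyl member's, the gap is +5.0 kcal/mol before the change and after, no move to the tenth.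

Over 781 counted pairs, made of 884 reactions of this class, a single barrier moves by a median of 13.0 kcal/mol, the gap of a pair by a median of 0.4 kcal/mol, signs left aside; eight of ten gaps keep within 0.8 kcal/mol; where the gap is called in electronic energy, in 445 pairs, the order holds in free energy in 367, turns in none and is too close to call in 78; this pair is among those counted.

Where a further pair of the class comes in, the gap in free energy is usually found within 0.8 kcal/mol of the gap in electronic energy; the barriers themselves move at least twice as far: 13.0 kcal/mol in the median against 0.4 kcal/mol; how true the harmonic treatment is lies outside these numbers.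

This pair's own move of the gap, 0.0 kcal/mol, lies within the 0.8 kcal/mol of eight in ten; the pair's order holds: the 4-fluorophenyl member has the lower barrier in electronic energy and in free energy.

How often such an estimate holds was counted on some computed cases of the class; for further cases it may hold less often.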